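From `[CH:6]#[N+:4][S-:2].C[C:5](C)=[CH:3]c1ccccc1>>C[C:5]1(C)[S:2][N:4]=[CH:6][C@@H:3]1c1ccccc1`, the bonds to make and break: C6-C3 forms, joining the carbon end of the small molecule to one alkene carbon; S2-C5 forms, joining its sulfur end to the other alkene carbon; C6-N4 drops from a triple to a double bond; C3-C5 drops to a single bond. Note to self on the small molecule: it is a chain of just three heavy atoms, with one hydrogen on C6, a formal positive charge on the middle atom N4 and a formal negative charge on the terminal S2. Its partner is an alkene with unequal ends: C3 bears one hydrogen and a phenyl ring, and C5 bears two methyl groups. The product is a neutral molecule with one new ring of five atoms. In that ring, S2 now bears C5 as well as N4, C6 now bears C3 as well as its hydrogen, and C3 is a stereocentre, drawn as a single enantiomer.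

We have computed 41 reactions of this reaction's class ourselves and counted them into a card (the numbers of one class's reactions, counted together); as drawn, each of them is a 1,3-dipolar cycloaddition of a nitrile sulfide to an alkene; they all pair a nitrile sulfide with a trisubstituted alkene; in all they have 13 to 18 non-hydrogen atoms. Energies are electronic energies at ωB97M-V/def2-TZVP//B3LYP-D3(BJ)/def2-SVP in the gas phase; a barrier counts from the separated molecules. The card's barriers have a median of 9.8 kcal/mol; eight of ten lie between 6.9 kcal/mol and 12.0 kcal/mol. With each member left out in turn, the median of the others misses its barrier by 1.8 kcal/mol on the mean and comes within two kcal/mol for 49% of them. This reaction's own estimate, made without it, is 9.6 kcal/mol. This reaction's own calculation finds a barrier of 9.9 kcal/mol. Of the card's barriers eight in ten fill a range, and this one lies inside it. The estimate is 0.3 kcal/mol too low; this miss is smaller than the card's mean error, 1.8 kcal/mol. At the saddle point, C6-C3: between 2.19 Å and 2.26 Å in eight of ten of the card's reactions, 2.21 Å by the card's estimate, 2.20 Å in the calculation; S2-C5: between 2.79 Å and 3.00 Å in eight of ten of the card's reactions, 2.87 Å by the card's estimate, 2.88 Å in the calculation.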